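The forecaster could see the drawn step, `c1c2n(C)c(cc2c(Cl)c(Cl)c1)C[N:4](CCC[CH2:1][Br:6])C1(COC1)c1ccc(C(=O)O)cc1>>Clc1c(c2c(n(C)c(c2)C[N+:4]2(C3(COC3)c3ccc(C(O)=O)cc3)CCC[CH2:1]2)cc1)Cl.[Br-:6]`. The bonds that change were given with it: N4-C1 forms and C1-Br6 breaks. It could see no number of the calculation, neither an energy nor a length. As drawn, the step is a cyclisation in which an amine drives out bromide from its own chain. In the reactant, N4 bears three carbon substituents: the methylene group on the indole ring, the oxetane carbon that carries the aryl group, and the bromobutyl chain, whose terminal carbon C1 bears Br6. That chain holds four carbons, so the ring in the product has five atoms. The product is a cation with a positive formal charge on nitrogen, and bromide stands beside it as an anion.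

The forecaster reasoned that a neutral molecule gives a cation and an anion here in the gas phase, and it judged that this separation of charge would be the main cost. The oxetane carbon and the indolylmethyl group were expected to hinder approach. The forecaster argued that these groups would be pressed closer together as the nitrogen became four-coordinate, and it concluded that this should push the barrier up. The benzoic acid ring and the oxetane were expected to reduce the donor strength of the nitrogen slightly, while the polarisable indole and aryl groups were expected to stabilise the departing bromide somewhat. The forecaster pictured a late, strongly polarised transition state. It expected the carbon-bromine bond to be greatly stretched. The forecaster reasoned that the late position and the ring constraint should make the forming nitrogen-carbon bond fairly short.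

Both energies and geometries were computed with OrbMol v2, a neural network potential. Numbers mean gas-phase electronic energy, measured from the reactant-side minimum. In addition, the bond orders are Wiberg values, computed with GFN2-xTB.

For this ring closure the calculation arrives at a barrier that comes to 30.8 kcal/mol. The blind guess of 26.0 kcal/mol for the barrier ended up 4.8 kcal/mol too low. The step as a whole comes with a 13.9 kcal/mol reaction energy between the path's two minima, where the products stay together as an ion pair. A single starting conformer lies behind the barrier.

The bond that breaks shows a C1-Br6 distance of 1.95 Å in the path's first minimum. The same bond then shows C1-Br6 with a bond order of 0.53 at the saddle point and a C1-Br6 distance of 2.52 Å at the saddle. The forecast of 2.58 Å for C1-Br6 came out 0.06 Å too long.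

The bond that forms shows N4-C1 measuring 1.52 Å at the end of the path. Against this stand N4-C1 with a bond order of 0.34 at the transition state and an N4-C1 distance of 2.01 Å in the transition structure. The guess of 2.10 Å for N4-C1 turned out 0.09 Å too long. The potential stands in for ωB97M-V in def2-TZVPD. The reaction energy is uphill only because nothing solvates the ions in the gas phase: in a polar solvent such a ring closure runs downhill, to the ammonium salt.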